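Let's fix our attention on one position: the methylene carbon next to the aldehyde group of one reactant, where you will meet a 3-furyl group, a methoxycarbonyloxy group, a 2-furyl group and a fluoro group. Here is the 3-furyl member as drawn: `CC[c:2]1o[cH:8][cH:5][cH:3]1.c1cc(C[CH:7]=[O:4])co1>>CC[C@:2]12O[C@H:8]([CH:5]=[CH:3]1)[O:4][C@H:7]2Cc1ccoc1`. The furan partner in all four members is `CCc1ccco1`, and the four aldehydes are `O=CCc1ccoc1`, `COC(=O)OCC=O`, `O=CCc1ccco1` and `O=CCF`.

What do all four share? Find the reacting atoms first. C2 is the furan carbon that bears the ethyl group, and C8 is the furan carbon on the other side of the ring oxygen. C7 is the aldehyde carbon, and O4 is its oxygen. Two bonds form, C2-C7 and C8-O4, and the furan ring becomes a bridged bicycle with its ring oxygen as the bridge. In each member, C2, C3, C5, C8, O4 and C7 form a ring of six atoms at the transition state. Read the drawn product and you see that C2-C3 drops to a single bond. C5-C8 drops to a single bond as well, C3-C5 rises to a double bond, and C7-O4 drops to a single bond.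

What differs, then? Only the group on the methylene carbon bonded to C7, and that group stands outside the ring of six atoms. You can sort the members by the atom attached to that methylene carbon. In the 2-furyl and 3-furyl members it is a furan ring carbon: in the 2-furyl group that carbon is bonded to the ring oxygen, and in the 3-furyl group it is not. In the fluoro member it is a fluorine atom, and in the methoxycarbonyloxy member it is an oxygen atom. So two questions are open. How high are the barriers, and what changes along with them?

For the energies, here the level is ωB97M-V/def2-TZVP//B3LYP-D3(BJ)/def2-SVP in the gas phase, energies are told in electronic energy and a barrier is measured from the separated molecules, save where something else is named. The members are compared by their exo transition states, and the endo ones are left out. How high is the climb for each member? In rising order of the barrier in electronic energy above the separated molecules at ωB97M-V/def2-TZVP//B3LYP-D3(BJ)/def2-SVP in the gas phase: the fluoro member, 21.7 kcal/mol; the methoxycarbonyloxy member, 23.1 kcal/mol, and the 2-furyl member, 23.9 kcal/mol, about the same; the 3-furyl member, 25.3 kcal/mol. The series spans a range of 3.6 kcal/mol between the lowest and the highest value of the barrier in electronic energy above the separated molecules at ωB97M-V/def2-TZVP//B3LYP-D3(BJ)/def2-SVP in the gas phase in the series.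

Which other quantity changes from member to member along with the barrier? Start with the reaction energies. In rising order of the reaction energy in electronic energy between the separate, relaxed molecules of the two sides at ωB97M-V/def2-TZVP//B3LYP-D3(BJ)/def2-SVP in the gas phase: the fluoro member, -2.5 kcal/mol, and the methoxycarbonyloxy member, -1.5 kcal/mol, about the same; the 2-furyl member, 0.1 kcal/mol, and the 3-furyl member, 0.4 kcal/mol, about the same. Does the reaction energy go along with the barrier in these four?

Among the four members, in every pair that differs in both, the lower barrier in electronic energy above the separated molecules at ωB97M-V/def2-TZVP//B3LYP-D3(BJ)/def2-SVP in the gas phase goes with the lower reaction energy between the separate, relaxed molecules of the two sides; in two further pairs the barrier differs though the reaction energy does not.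

Next, the transition state itself. For what follows, charges are IAO charges and bond orders are Wiberg bond orders in the IAO basis, at B3LYP-D3(BJ)/def2-SVP. How far apart are the reacting atoms? The optimised structures have C2-C7 at 1.91 Å and C8-O4 at 2.00 Å at the transition state of the 3-furyl member, and C2-C7 at 1.92 Å and C8-O4 at 1.99 Å at the transition state of the methoxycarbonyloxy member. Alongside these stand C2-C7 at 1.88 Å and C8-O4 at 2.01 Å at the transition state of the 2-furyl member, and C2-C7 at 1.91 Å and C8-O4 at 2.00 Å at the transition state of the fluoro member. Where on the path do these saddle points lie? The transition state is central in all four members. And within one member, which of the two new bonds has come further? C2-C7 is further along than C8-O4 at the transition state of the 2-furyl member.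

One last quantity for you: what charge does the aldehyde carbon carry at the saddle point? The calculation places 0.13 e on C7 at the transition state of the 3-furyl member, and 0.12 e on C7 at the transition state of the methoxycarbonyloxy member. Beside them you have 0.13 e on C7 at the transition state of the 2-furyl member, and 0.11 e on C7 at the transition state of the fluoro member.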